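What did the forecaster have in hand, and what was withheld? It had the drawn reactant `O=[CH:2][C:9](O)(O)[CH:8]=[O:5]`, the drawn product `O=COC=C(O)O`, and the list of bonds that change. It had no length, no energy and no bond order from any calculation.

The drawings alone say this. C2 is the carbon of one aldehyde group and is bonded to C9, the carbon that bears two hydroxyl groups. C9 also carries C8, the carbon of the other aldehyde group, whose oxygen is O5. In the product C2 is bonded to O5. C2-O5 forms and C9-C2 breaks. C8-O5 drops to a single bond, and C9-C8 rises to a double bond. The reacting atoms C2, C9, C8 and O5 form a ring of four atoms at the transition state.

From that picture the forecaster reasoned that the two hydroxyl groups on C9 would push electron density toward C9 as the formyl group leaves. It reasoned that the lone pairs of O5 would receive the migrating carbon, and that this assistance should ease the shift. The forecaster thought that a shift through so small a ring, with cleavage at a saturated carbon, would nonetheless be intrinsically difficult, and its barrier was guessed accordingly. The forecaster expected the product to lie somewhat below the reactant. The forecaster concluded that the transition state should then be central. It expected the forming bond to be somewhat shorter there than the breaking one, yet still beyond a normal single bond.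

What has to be known before anything else? Where the migrating carbon stands at the saddle point. For the bond that is being made, the optimised structure has a C2-O5 distance of 1.95 Å at the transition state, against a C2-O5 distance of 1.34 Å at the product end of the path. On this distance, the blind forecast of 1.95 Å for C2-O5 at the transition state came out exactly right, which counts as a hit. And the bond that C2 is leaving? It starts from a C9-C2 distance of 1.54 Å at the reactant end of the path, and the saddle point shows a C9-C2 distance of 2.40 Å at the transition state. The forecast of 2.05 Å for C9-C2 came out 0.35 Å too short.

Distances say where the atoms are; how much bonding is left between them is a separate question, and it needs a definition: charges are IAO charges and bond orders are Wiberg bond orders in the IAO basis, at B3LYP-D3(BJ)/def2-SVP. On that footing, C9-C2 has made 92% of its change in bond order at the transition state, while C2-O5 has made 28% of its change in bond order. Which of the two comes first on the way through? In the calculation, along the path C9-C2 changes before C2-O5. What does the motion across the saddle consist of? The structure has a single imaginary frequency of 220i cm-1, and of the stretching of the two forming and breaking bonds in the imaginary mode, C2-O5 makes up 96%. Where, then, does the saddle point stand between the two ends? The measure for that is a mean over both bonds: on average the two forming and breaking bonds stand at 60% of their change in bond order at the transition state. As to its position, the blind forecast that the transition state would be central holds: the transition state is central.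

How do the charges on the atoms of the migration stand? O5 carries a charge of -0.36 e on O5 at the reactant end of the path and a charge of -0.56 e on O5 at the transition state. For C9 the same pair of values is a charge of 0.32 e on C9 at the reactant end of the path and a charge of 0.44 e on C9 at the transition state.

Only the energies remain, and they need a convention: the level is ωB97M-V/def2-TZVP//B3LYP-D3(BJ)/def2-SVP in the gas phase and the energies are given in electronic energy, unless something else is named; a barrier is counted from the minimum at the reactant end of the path. What separates the two ends of the path? The computed answer is a reaction energy of -1.9 kcal/mol in electronic energy between the minima at the two ends of the path at ωB97M-V/def2-TZVP//B3LYP-D3(BJ)/def2-SVP in the gas phase. How high is the climb, and how does the value depend on the method? On the geometry method itself the step has a barrier in electronic energy above the minimum at the reactant end of the path at B3LYP-D3(BJ)/def2-SVP in the gas phase that comes to 45.9 kcal/mol. A second functional yields a barrier in electronic energy above the minimum at the reactant end of the path at M06-2X/def2-TZVP//B3LYP-D3(BJ)/def2-SVP in the gas phase that comes to 49.3 kcal/mol. The reference method assigns the step a barrier in electronic energy above the minimum at the reactant end of the path at ωB97M-V/def2-TZVP//B3LYP-D3(BJ)/def2-SVP in the gas phase that comes to 50.0 kcal/mol. For the height of that climb, the blind forecast of 42.0 kcal/mol for the barrier in electronic energy above the minimum at the reactant end of the path at ωB97M-V/def2-TZVP//B3LYP-D3(BJ)/def2-SVP in the gas phase came out 8.0 kcal/mol too low.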